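`CCC/[N:5]=[C:6](\C)[CH:7]=[C:8](C)[CH3:3]>>CCC[NH:5]/[C:6](C)=[CH:7]\[C:8](C)=[CH2:3]`

`C[C:8]([CH3:3])=[CH:7]/[C:6](C)=[N:5]/c1ccc(Br)cc1>>C[C:8](=[CH2:3])/[CH:7]=[C:6](/C)[NH:5]c1ccc(Br)cc1`

As drawn, from left to right, either reaction is a [1,5] sigmatropic shift of hydrogen from a methyl group, cis to the imine carbon and facing the lone pair of nitrogen, to the nitrogen of a 1-azadiene, giving a dienamine.

The single change between the two structures is the group on N5: a propyl group in the propyl member, a 4-bromophenyl group in the 4-bromophenyl member. The rest of the drawing is common to both. Each reactant is an imine with N5 double-bonded to C6. C6 carries a methyl group and is joined to C7, and C7 is double-bonded to C8, which carries two methyl groups. The carbon of one of these methyl groups is C3, and C3 bears the migrating hydrogen H3. In both reactions H3-C3 breaks and H3-N5 forms. In the same step, C3-C8 and C7-C6 each rise to a double bond, while C8-C7 and C6-N5 each drop to a single bond. The changed group is bonded directly to N5, so it sits on a reacting atom, the one where the new bond to H3 forms. The propyl group is attached through the end carbon of its chain, and the 4-bromophenyl group through the ring carbon opposite the one bearing bromine. Each product is a dienamine in which N5 bears the former H3 beside the changed group and C3 is a methylene end.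

Either member's barrier starts from the reactant at its lowest located minimum; which barrier is the lower is said only for gaps over 1.0 kcal/mol; both media use one set of geometries, optimised in the gas phase; the numbers compared are electronic energies at B3LYP-D3(BJ)/def2-SVP. In the gas phase the barrier is 23.6 kcal/mol for the propyl member and 24.9 kcal/mol for the 4-bromophenyl member, a gap of 1.3 kcal/mol with the propyl member as the lower. The propyl member comes to a barrier of 23.7 kcal/mol in a conductor-like polarizable continuum model of acetonitrile, the 4-bromophenyl member to one of 25.2 kcal/mol; the propyl member's is the lower by 1.5 kcal/mol. The change from the gas phase to the conductor-like model of acetonitrile moves the propyl member's barrier by +0.1 kcal/mol and the 4-bromophenyl member's by +0.3 kcal/mol: the gap (the 4-bromophenyl member's barrier less the propyl member's) goes from +1.3 kcal/mol to +1.5 kcal/mol and so moves by 0.2 kcal/mol. With 188 pairs of 146 reactions of this class counted, 0.5 kcal/mol is the median size of a barrier's move and 0.4 kcal/mol that of a gap's; eight of ten gaps move by 0.9 kcal/mol or less; the order that is called in the gas phase, in 106 pairs, stands in the conductor-like model of acetonitrile in 99, is turned round in none and is too close to call in 7; this pair is among those counted. When a further pair of the class is taken up, what the gap is in the gas phase serves as the estimate in the conductor-like model of acetonitrile, and eight of ten stay within 0.9 kcal/mol of that; a single barrier moves further, though by less than twice as much: 0.5 kcal/mol in the median against 0.4 kcal/mol; these numbers are on the change of medium alone, not on how true the continuum model is. This pair's own move of the gap, 0.2 kcal/mol, lies within the 0.9 kcal/mol that covers eight cases of ten; the propyl member has the lower barrier in the gas phase and in the conductor-like model of acetonitrile alike: the order holds.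

How often such an estimate holds was counted on some computed cases of the class; for further cases it may hold less often.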